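Look at the reaction as drawn, and read the groups off it: `CC(=O)O[C:2]1=[CH:6][C@:8](C)([C:3](C)=O)[CH:1]=[CH:9]1>>CC(=O)O[C:2]1=[CH:9][CH:1]=[C:8](C)[C@H:6]1[C:3](C)=O`. What sits on the reacting atoms? C8 carries a methyl group and an acetyl group, and the carbonyl carbon of that acetyl group is C3. C2 carries an acetoxy group through its oxygen. C6, C1 and C9 each carry one hydrogen. As drawn, from left to right, this step is a [1,5]-sigmatropic shift of an acyl group around a cyclopentadiene ring.

What is the reactant, then? It is a ring of five carbons, C2, C6, C8, C1 and C9, with two double bonds, C6-C2 and C9-C1. C8 is the one ring atom with four single bonds: it is a stereocentre, joined to C6 and C1 in the ring and to the methyl carbon and C3 outside it. You can see that C8 has two ring neighbours, C6 and C1, and that C6 is also bonded to C2, the carbon with the acetoxy group.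

Which bonds have to change? C3-C8 breaks and C3-C6 forms, and C3 keeps its oxygen and its methyl group throughout. Around the ring, C8-C1 rises to a double bond and C2-C9 rises to a double bond, while C6-C2 drops to a single bond and C9-C1 drops to a single bond.

And what is new in the product? Its ring has double bonds at C8-C1 and C2-C9. C6 now bears the acetyl group and a hydrogen and is the stereocentre, and C8 bears the methyl group and no hydrogen.

On geometries from B3LYP-D3(BJ)/def2-SVP throughout: electronic energies in the gas phase, with barriers from the reactant at its lowest located minimum. At M06-2X/def2-TZVP this step's barrier is 28.1 kcal/mol, at ωB97M-V/def2-TZVP 29.5 kcal/mol: a move by +1.4 kcal/mol. The 136 steps of its class computed alike show +1.6 kcal/mol in the median for that change, eight of ten between +1.2 kcal/mol and +1.9 kcal/mol: this step lies inside that span. The barrier at M06-2X/def2-TZVP with the class's median added came within 0.4 kcal/mol of the barrier at ωB97M-V/def2-TZVP in eight of ten or more of these steps: allow for as much on a next step of the class. For this step the sum is 29.7 kcal/mol and the barrier at ωB97M-V/def2-TZVP 29.5 kcal/mol: 0.2 kcal/mol apart, within the allowance; with nothing added the two barriers lie 1.4 kcal/mol apart; this step is one of the 136 steps counted.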